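`C[CH:3]=[CH2:2].C1CCC([C:7](=[O:9])[O:1][OH:8])C1`

Look first at the two molecules as drawn. C3 of the alkene carries a methyl group, while C2 is a bare methylene end. In the peracid, C7 carries a cyclopentyl group, the carbonyl oxygen O9 and the peroxide chain, with O1 on C7, O8 on O1 and H8 on O8. Here is the step as you would draw it: `C[CH:3]=[CH2:2].C1CCC([C:7](=[O:9])[O:1][OH:8])C1>>C[C@@H:3]1[CH2:2][O:8]1.C1CCC([C:7]([OH:9])=[O:1])C1`.

As drawn, from left to right, this step is an epoxidation of an alkene by a peracid (the Prilezhaev reaction).

Now read the bonds off the two sides. O8 leaves O1 and closes a ring with C2 and C3, so C2-O8 and C3-O8 form and O8-O1 breaks. H8 leaves O8 for O9, so O8-H8 breaks and H8-O9 forms. The C2-C3 double bond drops to a single bond, O1-C7 rises to a double bond, and C7-O9 drops to a single bond.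

What can you work out from this alone? From the structures, the forecaster pictured one cyclic arrangement with a single transition state. The path would then run in one stage. The forecaster reasoned that the methyl group would make C3 the better site for positive charge. C2-O8 should then change before C3-O8 along the path. The forecaster argued that a weak oxygen-oxygen bond and a carbon-carbon pi bond are traded for two carbon-oxygen sigma bonds. The step should therefore be strongly exothermic, and the transition state should lie early. The forecaster judged the cyclopentyl group an ordinary alkyl group. The barrier should be typical of an alkyl peracid acting on a simple monosubstituted alkene.

Now follow the path with me. Unless the sentence names something else, read every energy as electronic energy at B3LYP-D3(BJ)/def2-SVP in the gas phase and every barrier as measured from the complex of the two partners. The bond orders are of Wiberg's kind, in the IAO basis and the charges are IAO charges.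

Begin with the bonds around O8 and H8. 5% of the way along the stretch of the path in which the bonds change, the electronic energy at B3LYP-D3(BJ)/def2-SVP in the gas phase lies 9.6 kcal/mol above the complex of the two partners; C2-O8 measures 2.43 Å (bond order 0.06), C3-O8 measures 2.41 Å (0.06), H8-O9 measures 1.72 Å (0.11), O8-H8 measures 0.99 Å (0.75), O8-O1 measures 1.50 Å (0.89).

Where does the transition state lie? The transition state lies at 43% of the stretch of the path in which the bonds change. The blind forecast that the transition state would be early holds: judged by how far the bond changes have come at the transition state, 29% on average (under 40% early, over 60% late), the transition state is early; the per cent of the stretch says where it lies on the way, which is another measure.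

How high is that point? The calculation gives a 28.6 kcal/mol barrier above the complex of the two partners, in electronic energy at ωB97M-V/def2-TZVP//B3LYP-D3(BJ)/def2-SVP in the gas phase. Beside it stands a 19.5 kcal/mol barrier above the complex of the two partners, in electronic energy at B3LYP-D3(BJ)/def2-SVP in the gas phase. The blind forecast of 15.0 kcal/mol for the barrier in electronic energy above the complex of the two partners at B3LYP-D3(BJ)/def2-SVP in the gas phase lies 4.5 kcal/mol under the calculated value.

Do the two carbon-oxygen bonds change one after the other? The blind forecast that C2-O8 would change before C3-O8 along the path does not hold: along the path C2-O8 and C3-O8 change together. C2-O8 reaches half of its change at 55% of the stretch of the path in which the bonds change, and C3-O8 reaches half of its change at 57% of that stretch.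

Turn now to O8-O1. O8-O1 reaches half of its change at 44% of that stretch. Then take H8, the atom you watched at the start. Along the path H8-O9 and O8-H8 change together, and H8-O9 reaches half of its change at 81% of the stretch of the path in which the bonds change. Along the path H8-O9 lags behind O8-O1.

Next, the shape of the path. The blind forecast that the path would run in one stage holds: the path runs in one stage.

Now look again at O8-H8 and O8-O1. 99% of the way along the stretch of the path in which the bonds change, the electronic energy at B3LYP-D3(BJ)/def2-SVP in the gas phase lies 27.5 kcal/mol below the complex of the two partners; C2-O8 measures 1.56 Å (bond order 0.89), C3-O8 measures 1.59 Å (0.84), H8-O9 measures 1.01 Å (0.69), O8-H8 measures 1.58 Å (0.17), O8-O1 measures 2.30 Å (0.02).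

The point at 99% of that stretch is not the path's end: its energy stands 26.1 kcal/mol above the minimum at the product end of the path. The step has a reaction energy that comes to -53.6 kcal/mol between the minima at the two ends of the path, in electronic energy at B3LYP-D3(BJ)/def2-SVP in the gas phase.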